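Look first at the ring in `N[C@H:5]1[C:1](=O)[N:2](O)[CH2:9]1` and at what hangs on it. You have a four-membered lactam. C5 carries an amino group, C1 is the carbonyl carbon, N2 carries a hydroxyl group, and C9 is a plain methylene. The whole change is `N[C@H:5]1[C:1](=O)[N:2](O)[CH2:9]1>>N[CH:5]=[CH2:9].O=[C:1]=[N:2]O`. C5-C1 breaks and C9-N2 breaks. What is left of the ring is two pieces: C5-C9 rises to a double bond in the enamine `C=CN`, and N2-C1 rises to a double bond in the cumulated fragment `O=C=NO`. Nothing joins from outside.

What would you say from the drawing alone? A forecaster who saw only the structures reasoned from the amino group. It reasoned that the lone pair on that nitrogen could support positive character at C5 as C5-C1 stretches, while the carbonyl end would take up the electrons. The forecaster thought that stretching C9-N2 would leave electron deficiency on a methylene carbon with no such help. So the forecaster expected C5-C1 to change before C9-N2. The forecaster argued that one cut would have to be largely made before the other begins, and it reasoned that the fragments should be only moderately stabilised. From both it expected a transition state in the middle of the path. The descent to the products was expected to be continuous, so that the path would run in one stage. For the barrier, the forecaster reasoned that cutting two sigma bonds of an amide should cost a good deal, and that the donor group should ease it.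

Now walk the path from the reactant end. Two conventions before any number. On energies: unless something else is named, an energy here is an electronic energy at B3LYP-D3(BJ)/def2-SVP in the gas phase, and a barrier is counted from the minimum at the reactant end of the path. On bonds: the bond orders are of Wiberg's kind, in the IAO basis.

Where do the two breaking bonds stand at the start of the stretch? Compare their lengths yourself: 1% into the stretch of the path in which the bonds change, the electronic energy at B3LYP-D3(BJ)/def2-SVP in the gas phase stands at 19.1 kcal/mol above the minimum at the reactant end of the path; C5-C1 is 1.54 Å long (bond order 0.89), C9-N2 is 1.63 Å long (0.86).

From here keep your eye on the same two bonds and ask where the top of the path lies. At the top the four reacting atoms form a ring of four, and 59% into that stretch the energy stands at 45.8 kcal/mol; C5-C1 is 1.75 Å long (bond order 0.58), C9-N2 is 2.35 Å long (0.24).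

How high is that top? The climb comes out as a 45.8 kcal/mol barrier in electronic energy above the minimum at the reactant end of the path at B3LYP-D3(BJ)/def2-SVP in the gas phase. A single-point energy on the same geometry yields a 48.5 kcal/mol barrier in electronic energy above the minimum at the reactant end of the path at ωB97M-V/def2-TZVP//B3LYP-D3(BJ)/def2-SVP in the gas phase. Against the path's own number, the blind forecast of 40.0 kcal/mol for the barrier in electronic energy above the minimum at the reactant end of the path at B3LYP-D3(BJ)/def2-SVP in the gas phase was 5.8 kcal/mol too low.

Where along the bond changes does the top sit? The blind forecast that the transition state would be central holds: judged by how far the bond changes have come, the transition state is central.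

Now the sequence of the two cuts. The forecast that C5-C1 would change before C9-N2 along the path does not hold: along the path C9-N2 changes before C5-C1.

One question remains: does the path pause anywhere between the two cuts? The forecast that the path would run in one stage holds: along the path the bonds change in one stage.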